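Student: How high is the barrier for this step, and how far does the number differ from one level of theory to another?

Tutor: Let us read the drawing first: `Br/[CH:2]=[CH:3]/[CH:7]=[CH2:4].Fc1ccc([CH:6]=[O:9])cc1>>Fc1ccc([C@@H:6]2[CH2:4][CH:7]=[CH:3][C@@H:2](Br)[O:9]2)cc1`. In the first molecule C2 carries the bromine and is double-bonded to C3, while C4 is a methylene end, double-bonded to C7. In the second molecule C6 is the aldehyde carbon, with a fluorine-bearing benzene ring on it, and O9 is the oxygen double-bonded to C6. Two bonds form: C4-C6 and C2-O9. C6-O9 drops to a single bond, C4-C7 drops to a single bond, C3-C2 drops to a single bond, and C7-C3 rises to a double bond. The product has a six-membered ring holding O9, with the bromine on C2 and the aryl ring on C6. As drawn, from left to right, this step is a hetero-Diels-Alder reaction of a diene with a heterodienophile.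

At the saddle point the reacting atoms form a ring of six atoms, and the transition state is exo. This saddle point and the minima on both sides were optimised at B3LYP-D3(BJ)/def2-SVP; every other level here is a single point on those geometries.

Two questions are open. How high is the barrier at that level, and what do the other levels give on the same geometries? What follows is electronic energy at B3LYP-D3(BJ)/def2-SVP in the gas phase, with each barrier counted from the separated molecules, wherever nothing else is named. The calculation gives a barrier that comes to 23.0 kcal/mol in electronic energy above the separated molecules at B3LYP-D3(BJ)/def2-SVP in the gas phase. For the two sides it has a reaction energy of -28.2 kcal/mol in electronic energy between the separate, relaxed molecules of the two sides at B3LYP-D3(BJ)/def2-SVP in the gas phase.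

What comes of a change of basis set alone? On the same geometries the answer is a barrier that comes to 26.2 kcal/mol in electronic energy above the separated molecules at B3LYP-D3(BJ)/def2-TZVP//B3LYP-D3(BJ)/def2-SVP in the gas phase. With B3LYP-D3(BJ)/def2-SVP as the reference, B3LYP-D3(BJ)/def2-TZVP//B3LYP-D3(BJ)/def2-SVP gives a barrier, counted from the separated molecules, that is 3.2 kcal/mol higher, in electronic energy in the gas phase. Beside that barrier stands a reaction energy of -22.2 kcal/mol in electronic energy between the separate, relaxed molecules of the two sides at B3LYP-D3(BJ)/def2-TZVP//B3LYP-D3(BJ)/def2-SVP in the gas phase.

What of a second functional, with the basis set of the optimisation? Here, on those geometries, we arrive at a barrier that comes to 20.7 kcal/mol in electronic energy above the separated molecules at PBE0-D3(BJ)/def2-SVP//B3LYP-D3(BJ)/def2-SVP in the gas phase. With B3LYP-D3(BJ)/def2-SVP as the reference, PBE0-D3(BJ)/def2-SVP//B3LYP-D3(BJ)/def2-SVP gives a barrier, counted from the separated molecules, that is 2.3 kcal/mol lower, in electronic energy in the gas phase. The two sides then stand at a reaction energy of -36.0 kcal/mol in electronic energy between the separate, relaxed molecules of the two sides at PBE0-D3(BJ)/def2-SVP//B3LYP-D3(BJ)/def2-SVP in the gas phase.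

And that second functional with the basis set of the first single point? Now we have a barrier that comes to 22.9 kcal/mol in electronic energy above the separated molecules at PBE0-D3(BJ)/def2-TZVP//B3LYP-D3(BJ)/def2-SVP in the gas phase. With B3LYP-D3(BJ)/def2-SVP as the reference, PBE0-D3(BJ)/def2-TZVP//B3LYP-D3(BJ)/def2-SVP moves the barrier, counted from the separated molecules, by no more than 0.1 kcal/mol, in electronic energy in the gas phase: the two values count as about the same. Its companion for the two sides is a reaction energy of -31.3 kcal/mol in electronic energy between the separate, relaxed molecules of the two sides at PBE0-D3(BJ)/def2-TZVP//B3LYP-D3(BJ)/def2-SVP in the gas phase.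

One functional remains. On the same geometries it comes out with a barrier that comes to 27.4 kcal/mol in electronic energy above the separated molecules at M06-2X/def2-TZVP//B3LYP-D3(BJ)/def2-SVP in the gas phase. With B3LYP-D3(BJ)/def2-SVP as the reference, M06-2X/def2-TZVP//B3LYP-D3(BJ)/def2-SVP gives a barrier, counted from the separated molecules, that is 4.4 kcal/mol higher, in electronic energy in the gas phase. For the two sides, finally, there is a reaction energy of -28.9 kcal/mol in electronic energy between the separate, relaxed molecules of the two sides at M06-2X/def2-TZVP//B3LYP-D3(BJ)/def2-SVP in the gas phase.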